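`CC[C:6]#[N+:5][O-:4].C/[CH:7]=[CH:3]/Br`

Five atoms make the ring I have to watch: C6, N5, O4, C7 and C3. I write the reaction down as drawn: `CC[C:6]#[N+:5][O-:4].C/[CH:7]=[CH:3]/Br>>CC[C:6]1=[N:5][O:4][C@H:7](C)[C@H:3]1Br`. As drawn, from left to right, this step is a 1,3-dipolar cycloaddition of a nitrile oxide to an alkene.

Now I read the left side. In `CC[C:6]#[N+:5][O-:4]` the chain runs from the ethyl group to C6, from C6 to N5, and from N5 to O4. C6 is triple-bonded to N5. N5 carries a formal plus charge and O4 a formal minus charge. In `C/[CH:7]=[CH:3]/Br` C3 and C7 share a double bond. C7 bears the methyl group and C3 bears the bromine.

Now the right side. `CC[C:6]1=[N:5][O:4][C@H:7](C)[C@H:3]1Br` holds a ring of five atoms, with C6 joined to C3 and O4 joined to C7. The ring holds one nitrogen, one oxygen and three carbons. Two bonds form: C6-C3 and O4-C7. C3-C7 drops to a single bond. C6-N5 is drawn as a double bond in the ring. N5 and O4 carry no formal charge there. The bromine stays on C3, the methyl group stays on C7, and the ethyl group stays on C6.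

That settles what the drawing can tell me. The rest has to come from the calculation. What follows is electronic energy at B3LYP-D3(BJ)/def2-SVP in the gas phase, with each barrier counted from the complex of the two partners, wherever nothing else is named. By bond order is meant the Wiberg bond order in the IAO basis. The path runs in one stage.

Where does the transition state lie? The transition state lies at 33% of the stretch of the path in which the bonds change. By bond order, how far along is it? The two forming bonds have made 28% of their change in bond order at the transition state, on average: by that measure (under 40% early, over 60% late) it is early; where it lies on the way, in per cent of the stretch, is another measure. How high does it stand? The calculation puts the climb at a 16.9 kcal/mol barrier in electronic energy above the complex of the two partners at B3LYP-D3(BJ)/def2-SVP in the gas phase. Beside it stands a 19.6 kcal/mol barrier in electronic energy above the complex of the two partners at ωB97M-V/def2-TZVP//B3LYP-D3(BJ)/def2-SVP in the gas phase. What are the lengths of C6-C3 and O4-C7 at that point? 33% into the stretch of the path in which the bonds change, the electronic energy at B3LYP-D3(BJ)/def2-SVP in the gas phase stands at 16.9 kcal/mol above the complex of the two partners; C6-C3 is 2.18 Å long (bond order 0.31), O4-C7 is 2.29 Å long (0.23).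

I stay with C6-C3 and O4-C7 and move on along the path. 49% into that stretch the energy stands at 13.0 kcal/mol; C6-C3 is 1.99 Å long (bond order 0.56), O4-C7 is 2.16 Å long (0.40). Same two bonds, C6-C3 and O4-C7, once more. 96% into that stretch the energy stands at -27.7 kcal/mol; C6-C3 is 1.54 Å long (bond order 0.99), O4-C7 is 1.66 Å long (0.81). At 96% of that stretch the path is not yet at its end: the energy there lies 8.9 kcal/mol above the minimum at the product end of the path. The step has a reaction energy that comes to -36.6 kcal/mol in electronic energy between the minima at the two ends of the path at B3LYP-D3(BJ)/def2-SVP in the gas phase. On the same geometries the more reliable ωB97M-V/def2-TZVP gives this step a reaction energy of -43.6 kcal/mol.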